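`CC(C)/[CH:3]=[S+:9]/[O-:5].CC[C:4]#[CH:2]>>CC[C:4]1=[CH:2][C@@H:3](C(C)C)[S:9][O:5]1`

`Clc1ccc(/[CH:3]=[S+:9]/[O-:5])cc1.CC[C:4]#[CH:2]>>CC[C:4]1=[CH:2][C@@H:3](c2ccc(Cl)cc2)[S:9][O:5]1`

Read from left to right, both reactions drawn here are of one class: each is a 1,3-dipolar cycloaddition of a sulfine (a thiocarbonyl oxide) to an alkyne.

The one change between the two drawings is the group on C3: an isopropyl group in the isopropyl member, a 4-chlorophenyl group in the 4-chlorophenyl member. In that second group a ring carbon is bonded to C3, and the chlorine stands on the ring position opposite. The rest of the drawing is the same in both reactions. C3 is the sulfine carbon: it carries one hydrogen and a double bond to S9. S9 in turn carries O5, with the plus charge drawn on sulfur and the minus charge on oxygen. The partner is a terminal alkyne: C2 is the end carbon with its hydrogen, and C4 is the inner carbon with an ethyl group. Two bonds form, C3-C2 and O5-C4, and nothing is drawn as breaking. C3-S9 drops to a single bond. C2-C4 is drawn triple in the alkyne and double in the product. The changed group therefore sits directly on C3, an atom that gains a bond. Each product is a neutral five-membered ring of C3, S9, O5, C4 and C2, with the ethyl group on C4 and C3 drawn as a stereocentre.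

At 1.0 kcal/mol or less a gap counts as too close to call; the kind of energy and the medium stay the same throughout: electronic energy, in the gas phase; the two barriers have one kind of zero: the separated molecules; each structure is the one optimised at B3LYP-D3(BJ)/def2-SVP, whatever the level of its energy.

At B3LYP-D3(BJ)/def2-SVP the barrier is 10.2 kcal/mol for the isopropyl member and 9.1 kcal/mol for the 4-chlorophenyl member; the gap is 1.1 kcal/mol, and the lower barrier is the 4-chlorophenyl member's.

For the isopropyl member the barrier at ωB97M-V/def2-TZVP is 20.4 kcal/mol, for the 4-chlorophenyl member it is 17.8 kcal/mol, a gap of 2.6 kcal/mol with the 4-chlorophenyl member as the lower.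

Going from B3LYP-D3(BJ)/def2-SVP to ωB97M-V/def2-TZVP, the barrier of the isopropyl member moves by +10.2 kcal/mol, that of the 4-chlorophenyl member by +8.7 kcal/mol; the gap between the two, counted as the 4-chlorophenyl member's barrier less the isopropyl member's, changes from -1.1 kcal/mol to -2.6 kcal/mol, by 1.5 kcal/mol.

Over 562 counted pairs, made of 457 reactions of this class, a barrier's move has a median size of 10.3 kcal/mol, a gap's move one of 0.5 kcal/mol, and eight of ten gaps move by no more than 1.1 kcal/mol; of the 276 pairs whose gap is called at B3LYP-D3(BJ)/def2-SVP, the order is kept at ωB97M-V/def2-TZVP by 214, turned round by none and too close to call for 62; the count holds this pair too.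

As for a further pair of this class, the estimate of the gap at ωB97M-V/def2-TZVP is the gap at B3LYP-D3(BJ)/def2-SVP, to within 1.1 kcal/mol in eight cases of ten; a single barrier is another matter: its median move, 10.3 kcal/mol, is at least twice the gap's, 0.5 kcal/mol; these numbers leave aside how near either level comes to the truth.

For this pair the gap's move is 1.5 kcal/mol: beyond the 1.1 kcal/mol of eight in ten; and the order stands: the lower barrier is the 4-chlorophenyl member's at B3LYP-D3(BJ)/def2-SVP and at ωB97M-V/def2-TZVP.

How often such an estimate holds was counted on some computed cases of the class; for further cases it may hold less often.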